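`N[C:2](=NC(=O)[C:8](O)=[O:11])[NH2:1]>>N[C:2]1=NC(=O)[C:8](O)([NH2:1])[O:11]1` is the first reaction. `[C-:3]#[O+:6].C=C[C:7](=O)[N:9](C)O>>C=C[C:7](=O)[C:3](=[O:6])[N:9](C)O` is the second reaction. Between the closing of a five-membered ring in one open-chain molecule and the insertion of carbon monoxide into an amide bond, does one barrier stand above the other in electronic energy and keep that place in free energy?

A sceptic starts by counting atoms, and the arrows get no credit until the count is done. The first reaction begins from one open chain. At its end stands C2, a carbon with three nitrogens around it. Two of them are amino groups, and N1 is one of these; the third is joined to C2 by a double bond. That third nitrogen carries a carbonyl group, and the carbonyl carbon is joined in turn to C8. C8 is the carbon of a carboxylic acid group: it bears a hydroxyl group and, by a double bond, O11.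

Now the two sides of the arrow, atom by atom. C8-N1 forms. C2-O11 forms. C2-N1 breaks. C8-O11 drops to a single bond. Two bonds form, one breaks, and one loses order and stays a bond. Nothing enters and nothing leaves: every atom on the left stands on the right.

Next comes the product, read atom by atom. A ring now stands where the chain stood, and it holds five atoms: C2, O11, C8, the carbonyl carbon and the nitrogen between that carbon and C2. C8 carries four single bonds, to the hydroxyl group, N1, O11 and the carbonyl carbon. C2 keeps one amino group and its double bond to the ring nitrogen, and O11 now links it to C8. The acid group is gone: in its place stands a ring carbon with oxygen on it twice and nitrogen once. The amino group of N1 has travelled from one end of the chain to the other. At the transition state the reacting atoms N1, C2, O11 and C8 form a ring of four atoms. In that ring N1 passes from C2 to C8, and O11 keeps C8 and takes on C2.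

The second reaction gets the same audit. It begins from two separate molecules. One is carbon monoxide, with C3 and O6 joined by a triple bond, a formal minus charge on C3 and a formal plus charge on O6. The other is an amide. Its carbonyl carbon C7 carries a vinyl group and a carbonyl oxygen, and it is bonded to N9. N9 carries a methyl group and a hydroxyl group.

Again the bonds, one by one. C7-C3 forms. N9-C3 forms. N9-C7 breaks. C3-O6 is drawn triple on the left and double on the right. Two bonds form here too, and one breaks.

The product is one open chain. C3 now stands between C7 and N9, and the chain reads vinyl group, C7, C3, N9. C7 is a ketone carbon and C3 an amide carbon, and the two carbonyl carbons are bonded to each other. Both formal charges are gone. The vinyl group, the methyl group and the hydroxyl group go through untouched. At the transition state three of the four labelled atoms form a ring, and a bond that changes lies outside it.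

Now the two drawings next to each other. They share no molecule. In each, two bonds form, one breaks and one loses order. In each, a nitrogen leaves one carbon for another, and the right side is one molecule. The differences are just as plain. One ends in a five-membered ring, the other in an open chain. One turns the carbon of an acid group into a ring carbon, the other adds a carbonyl carbon to a chain. One holds a carbon with three nitrogens around it, the other a vinyl group and a triple bond. The reacting atoms make a ring of four in one and a ring of three in the other.

One count on the left of the arrows remains to be made: two molecules go into the second reaction, one into the first reaction; in neither is a hydrogen among the atoms whose bonds form or break.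

The first reaction's barriers are counted from the minimum at the reactant end of the path, the second's from the separated molecules; all stand at ωB97M-V/def2-TZVP on geometries from B3LYP-D3(BJ)/def2-SVP in the gas phase. Temperature 298.15 K; zero-point and thermal terms from a frequency calculation at B3LYP-D3(BJ)/def2-SVP. The first reaction's barrier in kcal/mol: electronic energy 65.4; with zero-point energy 65.3; enthalpy 64.2; free energy (harmonic, 1 atm) 67.5; free energy (low modes after Grimme, 1 M) 66.8. From electronic energy to free energy, the second reaction's barrier in kcal/mol reads 57.7 (electronic energy), 57.9 (zero-point energy added), 56.9 (enthalpy), 68.8 (free energy, harmonic, 1 atm), 66.7 (free energy, low modes after Grimme, 1 M).

The left side of each drawing needs checking once again: two molecules in the second drawing, one in the first. From 1 atm to 1 M: the second reaction's free-energy barrier, in which two molecules become one saddle point, falls by 1.9 kcal/mol at 298.15 K (RT ln 24.46); the first reaction's, in which one species goes in, stays as it is. The low modes' treatment after Grimme moves the first reaction's barrier by -0.7 and the second's by -0.2 kcal/mol in the last step, apart from the standard state.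

Set the ring closure beside the insertion of carbon monoxide: with zero-point energy the first reaction's barrier changes by -0.1 and the second's by +0.2 kcal/mol: about the same step. Now the open chain and the amide with its carbon monoxide in one line: in electronic energy the first reaction's barrier is the higher by 7.7 kcal/mol; in free energy (low modes after Grimme, 1 M) the two lie within 1.0 kcal/mol of each other: the gap has closed to within that mark.

The ring closure keeps one molecule throughout, and the insertion joins two into one. Step by step, the first reaction's barrier less the second's changes by -0.3 with zero-point energy, by -0.1 on the way to enthalpy, by -8.6 on the way to free energy and by +1.4 kcal/mol in the last step: together -7.6 kcal/mol, from +7.7 kcal/mol in electronic energy to +0.1 kcal/mol in free energy (low modes after Grimme, 1 M). Of the four steps the step to free energy moves the gap most; the parts of the step to free energy and of the last step have opposite signs.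

Carbon monoxide meets the amide in one drawing, and the chain stands alone in the other: going from enthalpy to free energy (harmonic, 1 atm) moves the second reaction's barrier by +11.9 and the first reaction's by +3.3 kcal/mol: the second reaction's step is the higher by 8.6 kcal/mol.

One molecule goes in on the left of the first drawing and is still one structure at its saddle point. The first reaction: translation 0.0, rotation +0.2, vibrations +3.1 kcal/mol: together the step of +3.3 kcal/mol from enthalpy to free energy (harmonic, 1 atm). Carbon monoxide and the amide are two molecules that are one structure at the saddle point. The second reaction: translation +10.5, rotation +3.0, vibrations -1.6 kcal/mol: together the step of +11.9 kcal/mol from enthalpy to free energy (harmonic, 1 atm).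

For the ring closure and the insertion, the account runs on: of the two steps from enthalpy to free energy, the motion of whole molecules (translation and rotation) gives +13.5 in the second reaction and +0.2 kcal/mol in the first reaction: in the second reaction the vibrations give back a part of what the lost motion costs.

Our pair has carbon monoxide and the amide on one side and the lone chain on the other, and as in 100 of 100 pairs of this kind, the reaction from two molecules has the higher step from enthalpy to free energy. Two molecules that move and turn freely become one structure at the saddle point; motions of whole molecules become vibrations, entropy is lost, and at 298.15 K that loss raises the free-energy barrier.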